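`CC(=O)OC[C@H]1[C@H](C)[C@@H:5]2[CH:2]=[N:8][C@H:1]1[N:9]=[N:3]2`

The bonds to be broken are C5-N3 and N9-C1, in the reaction `CC(=O)OC[C@H]1[C@H](C)[C@@H:5]2[CH:2]=[N:8][C@H:1]1[N:9]=[N:3]2>>CC(=O)OC[C@H]1[C@H](C)[CH:5]=[CH:2][N:8]=[CH:1]1.[N:3]#[N:9]`. As drawn, from left to right, this step is a retro-Diels-Alder loss of dinitrogen from the bridged adduct of an azine and an alkene or allene. The reactant is a bicycle with C5 and C1 as its bridgeheads, each carrying one hydrogen. Three bridges of two atoms join them. One is the nitrogen pair N3 and N9, linked by a double bond, with N3 on C5 and N9 on C1. The second is C2 and N8, linked by a double bond, with C2 on C5 and N8 on C1; C2 carries one hydrogen. The third is a pair of saturated carbons: the one on C5 bears a methyl group, and the one on C1 bears an acetoxymethyl group. Breaking C5-N3 and N9-C1 releases N3 and N9 as dinitrogen, and N3-N9 rises to a triple bond. The organic product is a six-membered ring of C5, C2, N8, C1 and the two saturated carbons, in which C5-C2 rises to a double bond, C1-N8 rises to a double bond and N8-C2 drops to a single bond. In that ring, C5, C2 and C1 each bear one hydrogen, and N8 bears none. Both barriers count from the reactant at its lowest located minimum, at B3LYP-D3(BJ)/def2-SVP in the gas phase, with geometries and harmonic frequencies of that level; in this class one molecule passes through the saddle point. A barrier with zero-point energy is the electronic barrier plus the change in the energy that vibrations retain at absolute zero. A barrier of 7.2 kcal/mol with zero-point energy stands beside this step's electronic barrier of 9.3 kcal/mol: the correction is -2.1 kcal/mol. With 562 of the class's steps counted the median correction is -1.9 kcal/mol; four in five range from -2.0 kcal/mol to -1.7 kcal/mol; the step told here lies under that range. A margin of 0.2 kcal/mol around the electronic barrier less 1.9 kcal/mol took in at least four in five of these steps: keep it for a further step. What the median correction gives here, 7.4 kcal/mol, misses the computed 7.2 kcal/mol by 0.2 kcal/mol: inside the margin; the margin is the longer of that range's two sides from the median, so a step beyond the end nearer the median can still lie inside it.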